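Bonds to make and break in `C=[C:8](O[C:9](N)=[O:4])[C:2](C)=O>>C=[C:8]1O[C:9]1(N)[O:4][C:2](C)=O`: C9-C8 and C2-O4 form, C8-C2 breaks, and C9-O4 drops to a single bond. The class of this step gathers steps that start from one molecule, drawn from two public data sets and recomputed alike, in each of which, as here, a carbon-carbon bond forms, a carbon-oxygen bond forms, a carbon-carbon bond breaks and a carbon-oxygen double bond becomes a single bond. The sorting looks at the changing bonds and at which of them share an atom, at nothing beyond in the molecule; the members hold up to 10 non-hydrogen atoms.

Now the drawing, for when I come back to this. The reactant is a single open-chain molecule with no ring anywhere, and neither side carries a formal charge. C8 is an alkene carbon: it has a terminal methylene on its double bond, an oxygen that links it to C9, and C2 as its third neighbour. C2 is a ketone carbon, with a methyl group and its own carbonyl oxygen. C9 is the carbon of a carbamate group: it holds O4 as its carbonyl oxygen, an amino group, and the linking oxygen. At the saddle point the reacting atoms C8, C2, O4 and C9 form a ring of four atoms. The product has a new three-membered ring made of C8, C9 and the linking oxygen. C9 is now a saturated ring carbon bearing the amino group and O4. C2 now sits on O4 as the carbonyl carbon of an acetate ester, and C8 has lost its acetyl group.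

On geometries from B3LYP-D3(BJ)/def2-SVP throughout: electronic energies in the gas phase, with barriers from the minimum at the reactant end of the path. The barrier of this step: 83.7 kcal/mol at M06-2X/def2-TZVP; 83.1 kcal/mol at ωB97M-V/def2-TZVP; the move, -0.6 kcal/mol. The class's own record, 119 steps computed alike: a median move of +0.6 kcal/mol, eight of ten from -1.3 kcal/mol to +2.0 kcal/mol: this step lies inside that span. Here the allowance outweighs the class's median move, +0.6 kcal/mol; the barrier at ωB97M-V/def2-TZVP of a next step computed alike is estimated by its barrier at M06-2X/def2-TZVP with the class's median added, give or take 1.9 kcal/mol: it held in eight of ten or more of these steps. If nothing is added, this step's barrier at M06-2X/def2-TZVP is 0.6 kcal/mol off the one at ωB97M-V/def2-TZVP; with the median added the sum reads 84.3 kcal/mol and misses by 1.2 kcal/mol: within the allowance; here the barrier at M06-2X/def2-TZVP taken as it is lies nearer than the sum. The 119 steps counted include this step.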